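A first thought on seeing the structures goes to the two ends of the carbon-carbon double bond in `COC[N:9]=[N+:4]=[N-:8].C[C:6](C1OCCO1)=[CH2:3]>>COC[N:9]1[N:4]=[N:8][C@:6](C)(C2OCCO2)[CH2:3]1`. C6 bears a methyl group and a dioxolane ring, and C3 is a bare methylene. Partner A is `COC[N:9]=[N+:4]=[N-:8]`, which bears N4, N8 and N9, and partner B is `[CH2:3]=[C:6](C)C1OCCO1`, which bears C3 and C6. N9 bears the methoxymethyl group, and N8 is the terminal nitrogen of the azide. Two bonds form, N9-C3 and N8-C6, and a ring of N9, N4, N8, C6 and C3 closes.

The step drawn here, read from left to right, is a 1,3-dipolar cycloaddition of an azide to an alkene.

How long should the two forming bonds be at the transition state? The forecaster reasoned that N8-C6, at the substituted carbon, would be the longer of the two. It expected N9-C3, at the open methylene, to be the shorter one.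

How high should the barrier be? The forecaster reasoned that the azide would be a poor dipole and that the alkene would lack strong polarization. It expected a sluggish addition, and it expected the new quaternary centre at C6 to add to the barrier.

Where on the path should the transition state stand? The forecaster pictured forming bonds still well above their final lengths, with the azide already bent and the alkene partly pyramidalized. It concluded that the transition state would be central.

How many stages does the path have? The path has a single stage, and its saddle point has a single imaginary frequency of 371i cm-1.

What are the lengths at that saddle point? The optimised structure has an N9-C3 distance of 2.15 Å at the transition state. The forecast of 2.15 Å for N9-C3 came out exactly right, which counts as a hit. The other forming bond comes in the same structure as an N8-C6 distance of 2.18 Å. The forecast of 2.35 Å for N8-C6 came out 0.17 Å too long. The motion across the saddle point involves both bonds: N9-C3 makes up 43% of the stretching of the two forming bonds in the imaginary mode, and N8-C6 makes up 57% of the stretching of the two forming bonds in the imaginary mode. Once the ring stands closed, the calculation has an N9-C3 distance of 1.46 Å at the product end of the path and an N8-C6 distance of 1.50 Å.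

What does reaching that geometry cost? What follows is electronic energy at ωB97M-V/def2-TZVP on geometries from B3LYP-D3(BJ)/def2-SVP in the gas phase, with each barrier counted from the separated molecules, wherever nothing else is named. Over the whole step, the calculation has a reaction energy of -36.3 kcal/mol between the separate, relaxed molecules of the two sides, in electronic energy at ωB97M-V/def2-TZVP//B3LYP-D3(BJ)/def2-SVP in the gas phase.

The climb can be split into parts. Bending the azide partner costs an electronic distortion energy of partner A of 20.7 kcal/mol at B3LYP-D3(BJ)/def2-SVP in the gas phase. Beside it stands an electronic distortion energy of partner B of 8.7 kcal/mol at B3LYP-D3(BJ)/def2-SVP in the gas phase. Against these costs stands an electronic interaction energy of -17.7 kcal/mol between the two distorted partners at the transition state at B3LYP-D3(BJ)/def2-SVP in the gas phase. The 20.7 kcal/mol of electronic energy to distort partner A, the 8.7 kcal/mol of electronic energy to distort partner B and the electronic interaction energy of -17.7 kcal/mol between them add up to the barrier of 11.7 kcal/mol in electronic energy above the separated molecules at B3LYP-D3(BJ)/def2-SVP in the gas phase.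

The step then comes out with an 18.6 kcal/mol barrier above the separated molecules, in electronic energy at ωB97M-V/def2-TZVP//B3LYP-D3(BJ)/def2-SVP in the gas phase. The blind forecast of 21.0 kcal/mol for the barrier in electronic energy above the separated molecules at ωB97M-V/def2-TZVP//B3LYP-D3(BJ)/def2-SVP in the gas phase came out 2.4 kcal/mol too high.

How far along the path does the transition state stand? The bond orders are of Wiberg's kind, in the IAO basis and the charges are IAO charges, at B3LYP-D3(BJ)/def2-SVP. The new bonds carry a bond order of 0.33 for N9-C3 at the transition state and a bond order of 0.32 for N8-C6. Beside these stand a bond order of 1.42 for N9-N4, a bond order of 1.54 for C3-C6 and a bond order of 2.11 for N4-N8. Charge moves between the partners as well: partner A has taken up 0.05 e of charge at the transition state, and partner B has given up 0.05 e of charge at the transition state. In terms of progress, N9-C3 has made 34% of its change in bond order at the transition state, and N8-C6 has made 33% of its change in bond order. The two forming bonds have made 33% of their change in bond order on average. The blind forecast that the transition state would be central does not hold: the saddle point is early.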